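The 4-cyanophenyl member is drawn as `C[C:6](=O)[O:1]/[C:5](C)=[N:4]/c1ccc(C#N)cc1>>C[C:6](=O)[N:4](c1ccc(C#N)cc1)[C:5](C)=[O:1]` and the methoxymethyl member as `COC/[N:4]=[C:5](\C)[O:1][C:6](C)=O>>COC[N:4]([C:5](C)=[O:1])[C:6](C)=O`. One class holds both reactions shown: taken from left to right as drawn, either one is a Mumm rearrangement.

The single change between the two drawings is the group on N4: a 4-cyanophenyl ring in the 4-cyanophenyl member, a methoxymethyl chain in the methoxymethyl member. I read the scheme as I read any scheme from a colleague, left to right. Each left-hand side is one molecule with an open-chain core: N4 carries that group and is double-bonded to C5, C5 also bears a methyl group and O1, and O1 carries the acetyl carbon C6. Each right-hand side is again one molecule with an open-chain core, with three carbon substituents on N4: that group and two acetyl groups, one built on C5 and one on C6. In both members, N4-C6 forms and O1-C6 breaks. C5-O1 rises to a double bond, and C5-N4 drops to a single bond. The changed group stands directly on N4 on both sides, an atom whose bonds change. In the 4-cyanophenyl member a ring carbon is the atom bonded to N4, and the cyano group stands further off, at the ring position opposite that carbon. In the methoxymethyl member a methylene carbon is bonded to N4, and the ether oxygen stands next to that carbon, one atom further off.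

Only the medium changes; the reaction energies stay electronic and at B3LYP-D3(BJ)/def2-SVP; a reaction energy is, for both members, the difference between the reactant and the product, each at its lowest located minimum, left-hand side subtracted from right-hand side; lower means more negative or less positive, and a lower member is named only where the two differ by more than 1.0 kcal/mol; reactants and products keep their gas-phase structures, and the solvent model is applied to these in a single-point calculation. Taken in the gas phase, the reaction energy is -12.4 kcal/mol in the 4-cyanophenyl member's case and -20.4 kcal/mol in the methoxymethyl member's; the difference comes to 8.0 kcal/mol, and the lower value belongs to the methoxymethyl member. For the reaction energy in a conductor-like polarizable continuum model of acetonitrile the calculation returns -13.8 kcal/mol for the 4-cyanophenyl member and -20.5 kcal/mol for the methoxymethyl member; the two differ by 6.7 kcal/mol, with the methoxymethyl member the lower. Run the methoxymethyl member's reaction forwards and the 4-cyanophenyl member's backwards, on paper: the energy of that exchange is the methoxymethyl member's reaction energy less the 4-cyanophenyl member's. Putting the conductor-like model of acetonitrile in place of the gas phase shifts the 4-cyanophenyl member's reaction energy by -1.4 kcal/mol and the methoxymethyl member's by -0.1 kcal/mol; the difference between the two changes by 1.3 kcal/mol, from -8.0 kcal/mol to -6.7 kcal/mol. From 109 reactions of this class 136 pairs were formed and counted: a pair's difference changes by a median of 0.7 kcal/mol, against 0.9 kcal/mol for a reaction energy alone, both as sizes; in eight pairs out of ten the change is 1.2 kcal/mol or less; of 96 pairs with a lower member in the gas phase, that member is still the lower in the conductor-like model of acetonitrile in 92, the other one in none, and the call is too close in 4; that count includes this pair. If the pair is a new one of this class, no correction is applied: the difference in the gas phase is taken over in the conductor-like model of acetonitrile, and eight times out of ten that misses by 1.2 kcal/mol or less; the ranking is kept in 92 of 96 ranked pairs; single reaction energies are shifted more, but less than twice as much: 0.9 kcal/mol against 0.7 kcal/mol in the median; agreement between the two settings is counted; the accuracy of the continuum model is a separate matter. In this pair the difference changes by 1.3 kcal/mol, outside the rule's 1.2 kcal/mol; the methoxymethyl member stays the lower member, in the gas phase and in the conductor-like model of acetonitrile.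

How often such an estimate holds was counted on some computed cases of the class; for further cases it may hold less often.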